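`C[C:3]1=[C:6](c2ccc(F)cc2)[CH2:2][S:7](=O)(=O)[CH2:8]1`

Which bonds between C2, C3, C6, C8 and S7 have to be made and broken in `C[C:3]1=[C:6](c2ccc(F)cc2)[CH2:2][S:7](=O)(=O)[CH2:8]1>>C[C:3]([C:6](c1ccc(F)cc1)=[CH2:2])=[CH2:8].O=[S:7]=O`?

The step drawn here, read from left to right, is a cheletropic loss of sulfur dioxide from a 3-sulfolene to a diene.

Start with what has to break: C2-S7 and C8-S7, the two bonds that tie sulfur to carbon. No bond has to form between atoms that are apart in the reactant, and every other change on the list lies among carbons that are already joined.

Now look at the reactant, `C[C:3]1=[C:6](c2ccc(F)cc2)[CH2:2][S:7](=O)(=O)[CH2:8]1`. It holds a five-membered ring, and you can walk round it from sulfur: S7, C2, C6, C3, C8, and back to S7. The one double bond in that ring lies between C6 and C3. S7 carries two oxygens, each drawn with a double bond, and these bonds are not among those that change. C2 and C8 are methylene carbons, each with two hydrogens, and each is bonded to S7 and to one alkene carbon. C2 is attached to C6, and C6 bears a fluorophenyl group with its fluorine para to the point of attachment. C8 is attached to C3, and C3 bears a methyl group. The two substituents are the only difference between the two sides of the ring, and neither has a bond that changes.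

In the open-chain diene `[CH2:8]=[C:3](C)[C:6](=[CH2:2])c1ccc(F)cc1`, C2-C6 rises to a double bond, C3-C8 rises to a double bond, and C6-C3 drops to a single bond. C2 and C8 are now methylene ends. The other product, `O=[S:7]=O`, is S7 with its two oxygens and no bond to carbon.

The geometries come from B3LYP-D3(BJ)/def2-SVP; the barriers, electronic energies in the gas phase, count from the reactant at its lowest located minimum.

+1.9 kcal/mol: by so much this step's barrier moves from M06-2X/def2-TZVP, 33.3 kcal/mol, to ωB97M-V/def2-TZVP, 35.2 kcal/mol.

Of its class 477 steps are computed alike: for them that move has a median of +2.1 kcal/mol, and eight of ten lie between +1.7 kcal/mol and +2.7 kcal/mol: this step lies inside that span.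

What to allow for on a next step of this class computed alike: 0.6 kcal/mol around the barrier at M06-2X/def2-TZVP with the class's median added, as in eight of ten or more of these steps.

For this step too the sum came within the allowance: 35.4 kcal/mol, 0.2 kcal/mol from its barrier at ωB97M-V/def2-TZVP.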